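`C[B:4](C)[CH2:3][C:5](C1OCCO1)=[O:9]`

The question is which bonds change in this step, and what two kinds of calculation on one set of geometries give for its barrier, set beside the other steps of its class. As drawn, boron B4 carries two methyl groups and the methylene carbon C3, and C3 is bonded to the carbonyl carbon C5, whose oxygen is O9. The third substituent on C5 is the central carbon of a cyclic acetal. The reaction as drawn is `C[B:4](C)[CH2:3][C:5](C1OCCO1)=[O:9]>>C[B:4](C)[O:9][C:5](C1OCCO1)=[CH2:3]`. As drawn, from left to right, this step is a 1,3-shift of boron from carbon to oxygen in an alpha-boryl ketone.

The acetal ring has five members, three carbons and two oxygens, and the carbon between the two oxygens is the point of attachment to the carbonyl carbon. In the reactant, B4 has three bonds, all to carbon: two to its methyl groups and one to C3. O9 has a single neighbour, C5, joined by a double bond. Neither side of the reaction bears a formal charge. Four bonds change in this step. B4-O9 forms. B4-C3 breaks. C3-C5 rises to a double bond. C5-O9 drops to a single bond. The two methyl groups stay on B4, the two hydrogens stay on C3, and C5 keeps the same three neighbours. New in the product `[CH2:3]=[C:5]([O:9][B:4](C)C)C1OCCO1` are a terminal methylene group, C3 double-bonded to C5, and an oxygen bridge, with O9 bearing both C5 and B4.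

Geometries from B3LYP-D3(BJ)/def2-SVP; on them electronic energies in the gas phase, barriers from the reactant at its lowest located minimum. From B3LYP/def2-SVP to B3LYP-D3(BJ)/def2-SVP this step's barrier goes from 13.7 kcal/mol to 16.1 kcal/mol: by +2.4 kcal/mol. The class's own record, 41 steps computed alike: a median move of +0.9 kcal/mol, eight of ten from +0.1 kcal/mol to +1.4 kcal/mol: this step lies over the upper end of that span. A next step of this class computed alike: its barrier at B3LYP/def2-SVP plus the class's median, give or take 0.8 kcal/mol, is what to expect at B3LYP-D3(BJ)/def2-SVP: it held in eight of ten or more of these steps. On this step itself 13.7 kcal/mol with the median added gives 14.6 kcal/mol, 1.5 kcal/mol from the 16.1 kcal/mol at B3LYP-D3(BJ)/def2-SVP: outside that allowance; taken as it is, the barrier at B3LYP/def2-SVP misses that at B3LYP-D3(BJ)/def2-SVP by 2.4 kcal/mol; this step is one of the 41 steps counted.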